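In `FC(F)(F)c1ccc([C:3](=[CH:11]/[CH:5]=[CH2:1])/[CH:4]=[CH:6]\[CH3:2])cc1>>FC(F)(F)c1ccc([C:3](/[CH:11]=[CH:5]\[CH3:1])=[CH:4]/[CH:6]=[CH2:2])cc1`, the bond H2-C1 has to be made and the bond H2-C2 has to be broken. As drawn, from left to right, this step is a [1,7]-sigmatropic hydrogen shift. The reactant is an open-chain triene with one aryl substituent, and its seven chain carbons run C1, C5, C11, C3, C4, C6, C2. Double bonds stand at C5-C1, C3-C11 and C6-C4; single bonds join C11-C5, C4-C3 and C2-C6. C1 is a terminal methylene carbon that bears two hydrogens. C2 is the methyl carbon at the opposite end of the chain, and H2 is one of its three hydrogens. C5, C11, C4 and C6 bear one hydrogen each. C3, the middle atom of the chain, bears no hydrogen; its substituent is a benzene ring that carries a trifluoromethyl group para to the chain. Across each of the two inner double bonds, C3-C11 and C6-C4, the chain is drawn cis. The hydrogen passes from C2 to C1, between the two ends of the chain, and all six carbon-carbon bonds of the chain change in the same step. No bond of the benzene ring or of the trifluoromethyl group is among those that change. In the product, C1 is a methyl carbon that bears the former H2 and C2 is a terminal methylene carbon. C2-C6, C4-C3 and C11-C5 rise to double bonds, and C6-C4, C3-C11 and C5-C1 drop to single bonds, with the chain drawn cis across the new inner double bonds C4-C3 and C11-C5. Without its labels, the product is the reactant again: both are `C=C/C=C(\C=C/C)c1ccc(C(F)(F)F)cc1`. Both barriers are electronic energies in the gas phase, counted from the reactant at its lowest located minimum, on geometries from B3LYP-D3(BJ)/def2-SVP. Between B3LYP/def2-SVP and B3LYP-D3(BJ)/def2-SVP this step's barrier moves by -0.9 kcal/mol: from 21.8 kcal/mol to 20.9 kcal/mol. Its class, 151 steps computed alike, has a median of -2.3 kcal/mol for that change, with eight of ten from -5.0 kcal/mol to -0.9 kcal/mol: this step lies at the upper edge of that span. What to allow for on a next step of this class computed alike: 2.7 kcal/mol around the barrier at B3LYP/def2-SVP with the class's median added, as in eight of ten or more of these steps. On this step itself 21.8 kcal/mol with the median added gives 19.5 kcal/mol, 1.4 kcal/mol from the 20.9 kcal/mol at B3LYP-D3(BJ)/def2-SVP: within that allowance.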